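As drawn, the two reactions share one partner, `O=C/[CH:6]=[CH:5]/C(F)(F)F`, which carries an aldehyde group on C6 and a trifluoromethyl group on C5. The other partner is a diene: `[CH2:2]=[CH:4]/[CH:7]=[CH:8]/C` in the methyl member and `[CH2:2]=[CH:4]/[CH:7]=[CH:8]/[N+](=O)[O-]` in the nitro member. The one change is the group on C8, and C8 is an atom that gains a bond. C8-C5 forms in this step, and so does C2-C6. Both members take the exo path, with the aldehyde group s-cis to the reacting double bond beside it and the reacting atoms in a ring of six.

The forecaster reasoned that the dienophile would be electron-poor at both alkene carbons. It reasoned that the reaction should then run fastest with a high-lying occupied orbital on the diene. The methyl group was thought to be a weak donor that would raise that orbital. The forecaster expected the nitro group to pull electron density out of the diene and lower that orbital. The forecaster argued that two electron-poor partners would be a mismatch, with a wider orbital gap to bridge. The forecaster expected the methyl member to have the lower barrier, and it guessed a size for the gap as well.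

What follows is electronic energy at ωB97M-V/def2-TZVP on geometries from B3LYP-D3(BJ)/def2-SVP in the gas phase wherever nothing else is named, with each barrier counted from the separated molecules. On the order of the two members, the blind forecast that the methyl member would have the lower barrier holds: the barrier in electronic energy above the separated molecules at ωB97M-V/def2-TZVP//B3LYP-D3(BJ)/def2-SVP in the gas phase for the nitro member, 17.6 kcal/mol, is higher than that for the methyl member, 14.5 kcal/mol. The blind forecast of 5.0 kcal/mol for the gap by which the methyl member would lie below the other, both barriers taken in electronic energy above the separated molecules at ωB97M-V/def2-TZVP//B3LYP-D3(BJ)/def2-SVP in the gas phase, came out 1.9 kcal/mol too large, which counts as a hit. Going from the methyl member to the nitro member, the barrier in electronic energy above the separated molecules at ωB97M-V/def2-TZVP//B3LYP-D3(BJ)/def2-SVP in the gas phase of the nitro member lies 3.1 kcal/mol above that of the methyl member.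

Now to the transition state of each member. Charges are IAO charges and bond orders are Wiberg bond orders in the IAO basis, at B3LYP-D3(BJ)/def2-SVP. As for the position along the path, the transition state is early in both members. The group stands on C8. The bond to ask about next is C8-C5, and then C2-C6. On these two bonds and on the charges at the carbons they join, the two members are about the same in the share of its change in bond order that C2-C6 has made, the share of its change in bond order that C8-C5 has made, the charge on C8, the charge on C6 and the charge on C5, all at the transition state. The calculation also places -0.25 e on C2 at the transition state of the methyl member, beside -0.23 e on C2 at the transition state of the nitro member.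

At the product end of the step, the reaction energy in electronic energy between the separate, relaxed molecules of the two sides at ωB97M-V/def2-TZVP//B3LYP-D3(BJ)/def2-SVP in the gas phase for the nitro member, -44.4 kcal/mol, is higher than that for the methyl member, -46.3 kcal/mol. On the geometries' own level of theory, the barrier in electronic energy above the separated molecules at B3LYP-D3(BJ)/def2-SVP in the gas phase for the methyl member, 6.9 kcal/mol, is lower than that for the nitro member, 9.7 kcal/mol.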